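This case opens at the reactant end of the path, with the two partners as drawn. The first partner is `CC[C:3]#[N+:8][CH2-:2]`. Its chain runs from an ethyl group through C3 to N8 and on to C2, a methylene end. A triple bond joins C3 to N8; N8 carries the formal positive charge and C2 the formal negative charge. The second partner is `O=[N+]([O-])c1ccc([C:4]#[CH:6])cc1`. Its reacting atoms are the two alkyne carbons: C6 carries the terminal hydrogen, and C4 carries a benzene ring that bears a nitro group. The reaction as drawn is `CC[C:3]#[N+:8][CH2-:2].O=[N+]([O-])c1ccc([C:4]#[CH:6])cc1>>CC[C:3]1=[N:8][CH2:2][C:4](c2ccc([N+](=O)[O-])cc2)=[CH:6]1`. As drawn, from left to right, this step is a 1,3-dipolar cycloaddition of a nitrile ylide to an alkyne.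

Reading across the arrow, two bonds form, C3-C6 and C2-C4. Each joins a carbon of the first partner to a carbon of the second: C3 meets the alkyne at C6, and C2 meets it at C4. C6-C4 is drawn triple on the left and double on the right. On the right, a double bond joins C3 to N8, and C2 is a methylene group between N8 and C4. The ethyl group stays on C3, and the ring with the nitro group stays on C4. The product holds a five-membered ring of four carbons and one nitrogen. What the drawing leaves open is the energy along this path and the place of the transition state on it.

Two conventions hold from here on. Unless something else is named, an energy here is an electronic energy at B3LYP-D3(BJ)/def2-SVP in the gas phase and a barrier is counted from the complex of the two partners. In addition, the charges are IAO charges and the bond orders are of Wiberg's kind, in the IAO basis.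

The atoms to look at are C3 with C6 and C2 with C4. 1% of the way along the stretch of the path in which the bonds change, the electronic energy at B3LYP-D3(BJ)/def2-SVP in the gas phase lies 3.6 kcal/mol above the complex of the two partners; C3-C6 measures 2.62 Å (bond order 0.09), C2-C4 measures 3.05 Å (0.04).

Where does the transition state lie? The transition state is reached at 25% of the stretch of the path in which the bonds change.

How high is the barrier? The calculation gives a barrier of 5.1 kcal/mol at B3LYP-D3(BJ)/def2-SVP in the gas phase, in electronic energy, above the complex of the two partners. Beside it stands a barrier of 8.7 kcal/mol at ωB97M-V/def2-TZVP//B3LYP-D3(BJ)/def2-SVP in the gas phase, in electronic energy, above the complex of the two partners.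

How far have the forming bonds changed in bond order at the transition state? At the transition state the two forming bonds stand, on average, at 16% of their change in bond order; under 40% counts as early and over 60% as late, so it is early; the per cent of the stretch measures something else, the place on the way. Along the path the bonds change in one stage.

Beyond the transition state, the atoms to look at are again C3 with C6 and C2 with C4. 73% of the way along the stretch of the path in which the bonds change, the electronic energy at B3LYP-D3(BJ)/def2-SVP in the gas phase lies 31.4 kcal/mol below the complex of the two partners; C3-C6 measures 1.68 Å (bond order 0.92), C2-C4 measures 2.10 Å (0.65). The path goes on beyond the point at 73% of that stretch: the energy there is still 59.5 kcal/mol above the minimum at the product end of the path. The step carries a reaction energy of -90.9 kcal/mol at B3LYP-D3(BJ)/def2-SVP in the gas phase, in electronic energy, between the minima at the two ends of the path.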